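`C[C:7](C)=[C:1]=O.CC(Cl)=[C:8]=[O:6]`

Groups at the reacting atoms, straight off the drawing: two methyl groups sit on C7, and a methyl group and a chlorine sit on the carbon next to C8. Full reaction: `C[C:7](C)=[C:1]=O.CC(Cl)=[C:8]=[O:6]>>C/C(Cl)=[C:8]1\[C:7](C)(C)[C:1](=O)[O:6]1`. As drawn, from left to right, this step is a [2+2] cycloaddition of two ketenes to a 4-alkylidene beta-lactone (the diketene type).

The left-hand molecule, `C[C:7](C)=[C:1]=O`, is dimethylketene: C7 is the substituted end of the ketene, double-bonded to C1, and C1 is double-bonded in turn to an oxygen that carries no label. That oxygen stays on C1 as a carbonyl oxygen. The right-hand molecule, `CC(Cl)=[C:8]=[O:6]`, is a ketene too, with the methyl group and the chlorine on its substituted end. Its central carbon is C8, double-bonded to that substituted carbon on one side and to O6 on the other. None of C1, C7 and C8 carries a hydrogen.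

Note the pairing: C7 of one ketene meets C8 of the other, and C1 meets O6. Two bonds form, C7-C8 and C1-O6. C7-C1 drops to a single bond, and C8-O6 drops to a single bond. Neither ketene loses an atom, so the product holds every atom of both partners. The carbon with the chlorine stays outside the new bonds, and its double bond to C8 is drawn on both sides of the arrow.

New in `C/C(Cl)=[C:8]1/[O:6][C:1](=O)[C:7]1(C)C` is a four-membered ring of C7, C8, O6 and C1. C1 now bears O6, C7 and the carbonyl oxygen; C8 bears O6, C7 and the exocyclic double bond; C7 bears two methyl groups, C1 and C8.

Barriers from the separated molecules, in electronic energy, in the gas phase, on geometries optimised at B3LYP-D3(BJ)/def2-SVP. From B3LYP-D3(BJ)/def2-SVP to ωB97M-V/def2-TZVP this step's barrier goes from 16.1 kcal/mol to 17.4 kcal/mol: by +1.3 kcal/mol. The 266 steps of its class computed alike show +2.4 kcal/mol in the median for that change, eight of ten between +0.7 kcal/mol and +3.4 kcal/mol: this step lies inside that span. In eight of ten or more of these steps the class's median, added to the barrier at B3LYP-D3(BJ)/def2-SVP, gave the barrier at ωB97M-V/def2-TZVP to within 1.7 kcal/mol: on a next step of the class computed alike allow for that much. On this step itself 16.1 kcal/mol with the median added gives 18.5 kcal/mol, 1.1 kcal/mol from the 17.4 kcal/mol at ωB97M-V/def2-TZVP: within that allowance.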